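`C[C:2]#[N+:5][CH2-:3].CS[CH:9]=[CH2:4]`

Two carbon-carbon bonds have to be made here: C2-C9 forms, and C3-C4 forms. The partners are `C[C:2]#[N+:5][CH2-:3]`, in which C2 and C3 sit on either side of the positively charged N5 and C3 carries the formal negative charge, and `CS[CH:9]=[CH2:4]`, whose C9 bears the methylthio group while C4 is the unsubstituted methylene end. The whole change is `C[C:2]#[N+:5][CH2-:3].CS[CH:9]=[CH2:4]>>CS[C@@H:9]1[C:2](C)=[N:5][CH2:3][CH2:4]1`.

What else has to give way? The bond C9-C4, drawn double in the alkene, drops to a single bond in the product, and C2-N5, drawn triple, drops to a double bond. No bond of either partner is broken outright. The product `CS[C@H:9]1[CH2:4][CH2:3][N:5]=[C:2]1C` is a ring of five atoms, with C9 now a stereocentre next to the carbon that holds the methyl group.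

Three things are open. How high is the climb, and where on the path does its top lie? How do the two new bonds stand at points on either side of that top? Do they change one after the other or side by side?

Some conventions are needed to read what comes. On the energies, barriers are counted from the complex of the two partners; unless something else is named they are given in electronic energy, in the gas phase, at B3LYP-D3(BJ)/def2-SVP. On the electronic measures, the charges are IAO charges and the bond orders are of Wiberg's kind, in the IAO basis.

The walk begins on the reactant side of the path, and the things to look at are the two gaps between the partners, C2 to C9 and C3 to C4, each with its bond order. In the calculation, 25% into the stretch of the path in which the bonds change, the electronic energy at B3LYP-D3(BJ)/def2-SVP in the gas phase stands at 8.7 kcal/mol above the complex of the two partners; C2-C9 is 2.52 Å long (bond order 0.13), C3-C4 is 2.69 Å long (0.14).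

How high does the energy go beyond this point? The computed path passes over a 9.9 kcal/mol barrier in electronic energy above the complex of the two partners at B3LYP-D3(BJ)/def2-SVP in the gas phase. A single-point energy on the same geometries yields a 10.8 kcal/mol barrier in electronic energy above the complex of the two partners at ωB97M-V/def2-TZVP//B3LYP-D3(BJ)/def2-SVP in the gas phase.

Where does that top lie? According to the computed path, the transition state lies at 38% of the stretch of the path in which the bonds change. Measured by the bonds themselves, judged by how far the bond changes have come, the transition state is early.

Which of the two new bonds has come further at the top? There, C3-C4 and C2-C9 are about equally far along at the transition state.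

Next comes the product side of the path. The same two distances and bond orders are the things to watch, along with the sign of the energy against the complex. On this side, 76% into the stretch of the path in which the bonds change, the electronic energy at B3LYP-D3(BJ)/def2-SVP in the gas phase stands at 19.1 kcal/mol below the complex of the two partners; C2-C9 is 1.95 Å long (bond order 0.75), C3-C4 is 1.99 Å long (0.81).

Is there any resting place between the two ends of the path? The energy profile settles this: the path has a single stage.

The last question is the order of the two ring-closing bonds over the whole path. Where does each pass the midpoint of its own change? For one of them, C3-C4 reaches half of its change at 54% of the stretch of the path in which the bonds change. For the other, C2-C9 reaches half of its change at 56% of that stretch. As for the sequence, along the path C3-C4 and C2-C9 change together.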